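`O=c1o[cH:4][c:9](C(F)(F)F)[cH:6][cH:8]1.[CH:3]#[CH:1]>>O=C1O[C@@H:4]2[C:9](C(F)(F)F)=[CH:6][C@H:8]1[CH:3]=[CH:1]2`

`O=c1o[cH:4][c:9](C(F)(F)F)[cH:6][cH:8]1.C1CC1[C:1]#[CH:3]>>O=C1O[C@@H:4]2[C:9](C(F)(F)F)=[CH:6][C@H:8]1[CH:3]=[C:1]2C1CC1`

The pair shown is made of two reactions of a single class: from left to right as drawn, a Diels-Alder reaction of a 2-pyrone with an alkyne each time.

A single change separates the two reactions: C1 of the alkyne bears a hydrogen atom in the hydrogen member and a cyclopropyl group in the cyclopropyl member. On the left-hand side of each reaction stand two molecules. One is the pyrone, with a trifluoromethyl group on C9; the other is the alkyne, whose triple bond joins C3 and C1, namely ethyne in the hydrogen member and cyclopropylethyne in the cyclopropyl member. On the right-hand side stands one molecule, a bicyclic lactone. It has two carbon-carbon bonds that the left-hand side lacks: C8-C3 forms and C4-C1 forms. As drawn, no bond is lost outright; the other changes lie in the multiple bonds. C9-C4 and C8-C6 each drop to a single bond, C6-C9 rises to a double bond, and C3-C1 drops from a triple to a double bond. C4 and C8 become bridgeheads, linked by three bridges: the lactone unit, the pair C9 and C6, and the pair C1 and C3. The cyclopropyl group stands directly on an atom whose bonds change, on each side. On the left-hand side it is attached to the alkyne carbon C1. On the right-hand side it is attached to the same C1, which is now bonded to C4 and doubly bonded to C3.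

The four numbers rest on the structures optimised at B3LYP-D3(BJ)/def2-SVP; what is compared throughout is the electronic reaction energy in the gas phase; lower means further towards the negative; at 1.0 kcal/mol or less apart, two reaction energies are too close to call; for both members the reaction energy is taken between the separate, relaxed molecules of the two sides, right-hand side less left-hand side.

At B3LYP-D3(BJ)/def2-SVP the hydrogen member shows a reaction energy of -39.7 kcal/mol, the cyclopropyl member one of -38.6 kcal/mol: a difference of 1.1 kcal/mol, and the hydrogen member lies lower.

At ωB97M-V/def2-TZVP, -41.0 kcal/mol is computed as the reaction energy of the hydrogen member, -40.6 kcal/mol as that of the cyclopropyl member; neither is named as the lower, since 0.4 kcal/mol is too close to call.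

Run the cyclopropyl member's reaction forwards and the hydrogen member's backwards, on paper: the energy of that exchange is the cyclopropyl member's reaction energy less the hydrogen member's.

The hydrogen member's reaction energy shifts by -1.3 kcal/mol between B3LYP-D3(BJ)/def2-SVP and ωB97M-V/def2-TZVP; the cyclopropyl member's shifts by -2.0 kcal/mol: the difference goes from +1.1 kcal/mol to +0.4 kcal/mol, a change of 0.7 kcal/mol.

Within the class (533 counted pairs from 315 reactions), one reaction energy shifts by 1.9 kcal/mol and a pair's difference by 0.4 kcal/mol (median sizes); in eight pairs out of ten the difference changes by 0.9 kcal/mol at most; of 414 pairs with a lower member at B3LYP-D3(BJ)/def2-SVP, that member is still the lower at ωB97M-V/def2-TZVP in 391, the other one in none, and the call is too close in 23; that count includes this pair.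

If the pair is a new one of this class, the difference at B3LYP-D3(BJ)/def2-SVP is kept as the estimate at ωB97M-V/def2-TZVP, with 0.9 kcal/mol either way covering eight cases out of ten; the lower member stays the lower in 391 of 414 pairs that can be ranked; one reaction energy alone shifts by 1.9 kcal/mol in the median, at least double the 0.4 kcal/mol of a difference; what is measured is the change of level, not the error of either level.

Carried over unchanged, this pair's difference would be off by 0.7 kcal/mol, within the 0.9 kcal/mol allowed; the hydrogen member lies lower at B3LYP-D3(BJ)/def2-SVP, while at ωB97M-V/def2-TZVP no lower member can be named.

How often such an estimate holds was counted on some computed cases of the class; for further cases it may hold less often.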